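How high is the barrier of this step, if one saddle point can be quoted as several numbers?

Start with the drawing: `CC(C)[C:9](/[CH:7]=[N:8]/C)=[C:4](\C)[CH3:3]>>CC(C)/[C:9](=[CH:7]/[NH:8]C)[C:4](C)=[CH2:3]`. In the reactant, C3 is a methyl group on C4, and C4 also bears a second methyl group. C4 is double-bonded to C9, which carries an isopropyl group. C7 stands next to C9 and is double-bonded to N8, and N8 bears a methyl group. H3 is one of the hydrogens of C3.

So H3 must leave C3 for N8: H3-C3 breaks and H3-N8 forms. Along the chain, C3-C4 rises to a double bond, C4-C9 drops to a single bond, C9-C7 rises to a double bond and C7-N8 drops to a single bond.

As drawn, from left to right, this step is a [1,5] sigmatropic shift of hydrogen from a methyl group, cis to the imine carbon and facing the lone pair of nitrogen, to the nitrogen of a 1-azadiene, giving a dienamine.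

The forecaster expected this step to be slow. It reasoned that the carbon-hydrogen bond of a methyl group would be strong and unpolarised. It pictured H3 travelling across the whole chain. It thought that N8 would offer only modest help since H3 should arrive at the in-plane lone pair.

For the two ends, the forecaster reasoned that trading a carbon-nitrogen double bond for a nitrogen-hydrogen bond plus a carbon-carbon double bond would cost energy. Trading a tetrasubstituted alkene for a less substituted one should add a small penalty. The extended conjugation of the product should offset part of it. The forecaster concluded that the product should lie above the reactant.

Now to energies, and one convention comes first: unless something else is named, an energy here is an electronic energy at ωB97M-V/def2-TZVP on geometries from B3LYP-D3(BJ)/def2-SVP in the gas phase, and a barrier is counted from the reactant at its lowest located minimum. The bare electronic energy is where we begin, and the calculation gives a barrier of 27.9 kcal/mol in electronic energy above the reactant at its lowest located minimum at ωB97M-V/def2-TZVP//B3LYP-D3(BJ)/def2-SVP in the gas phase.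

On the height of this climb, the blind forecast of 33.0 kcal/mol for the barrier in electronic energy above the reactant at its lowest located minimum at ωB97M-V/def2-TZVP//B3LYP-D3(BJ)/def2-SVP in the gas phase lies 5.1 kcal/mol over the calculated value.

Zero-point energy is the vibrational energy that a molecule keeps even in its lowest state. With that term included, the saddle point stands at a barrier of 25.1 kcal/mol in electronic energy with zero-point energy above the reactant at its lowest located minimum at ωB97M-V/def2-TZVP//B3LYP-D3(BJ)/def2-SVP in the gas phase. Enthalpy is the next kind, with a barrier of 24.5 kcal/mol in enthalpy above the reactant at its lowest located minimum at ωB97M-V/def2-TZVP//B3LYP-D3(BJ)/def2-SVP in the gas phase. Free energy brings a barrier of 27.0 kcal/mol in free energy (harmonic, 1 atm) above the reactant at its lowest located minimum at ωB97M-V/def2-TZVP//B3LYP-D3(BJ)/def2-SVP in the gas phase. The treatment of low modes enters next, and here we have a barrier of 26.1 kcal/mol in free energy (low modes after Grimme, 1 atm) above the reactant at its lowest located minimum at ωB97M-V/def2-TZVP//B3LYP-D3(BJ)/def2-SVP in the gas phase. The standard state is the remaining choice, which gives a barrier of 27.0 kcal/mol in free energy (harmonic, 1 M) above the reactant at its lowest located minimum at ωB97M-V/def2-TZVP//B3LYP-D3(BJ)/def2-SVP in the gas phase. With the low modes treated as before, the figure is a barrier of 26.1 kcal/mol in free energy (low modes after Grimme, 1 M) above the reactant at its lowest located minimum at ωB97M-V/def2-TZVP//B3LYP-D3(BJ)/def2-SVP in the gas phase.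

Next comes the starting point of the count, where the path itself offers a barrier of 27.9 kcal/mol in electronic energy above the minimum at the reactant end of the path at ωB97M-V/def2-TZVP//B3LYP-D3(BJ)/def2-SVP in the gas phase.

Last, where the step leads. The step ends with a 2.8 kcal/mol reaction energy in electronic energy between the minima at the two ends of the path at ωB97M-V/def2-TZVP//B3LYP-D3(BJ)/def2-SVP in the gas phase. The path also shows a 2.7 kcal/mol reaction energy in electronic energy between the minima at the two ends of the path at B3LYP-D3(BJ)/def2-SVP in the gas phase. The two sides stand at a 2.8 kcal/mol reaction energy in electronic energy between the separate, relaxed molecules of the two sides at ωB97M-V/def2-TZVP//B3LYP-D3(BJ)/def2-SVP in the gas phase. The blind forecast of 7.0 kcal/mol for the reaction energy in electronic energy between the separate, relaxed molecules of the two sides at ωB97M-V/def2-TZVP//B3LYP-D3(BJ)/def2-SVP in the gas phase lies 4.2 kcal/mol over the calculated value.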